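A: At first sight of this reaction the forecaster thought of the ring carbon bearing chlorine: `O=C(NCc1ccc(cc1)F)c1c[n+]([O-])[c:8]([Cl:9])cc1.[O-:7][c:3]1ccccc1>>C(=O)(NCc1ccc(cc1)F)c1cc[c:8]([O:7][c:3]2ccccc2)[n+](c1)[O-].[Cl-:9]`

B: In kind, the step is an attack by an anion at a halogen-bearing aromatic carbon. What did it read from the ring?

A: It reasoned that the positively charged ring nitrogen should strongly withdraw electrons from the neighbouring C8. The forecaster thought the amide carbonyl could also accept charge from the forming adduct. It concluded that the substrate should be well activated.

B: Then what would hold the barrier up?

A: The forecaster judged phenoxide a fairly weak nucleophile. It expected the two partners to be strongly bound before any attack, with the phenoxide oxygen on the amide hydrogen or on ring hydrogens. The forecaster reasoned that those contacts would have to be given up or weakened, since they should lie far from C8. It also expected a cost for disturbing the ring, and it expected repulsion between the oxygen on the ring nitrogen and the incoming oxygen. The forecaster judged that activation would offset part of this, and it assumed free energy would change little for partners that should be associated beforehand.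

B: And the two bonds that change at the transition state?

A: The forecaster reasoned that a stabilised nucleophile should give a fairly late transition state for bond formation, so the forming carbon-oxygen bond should be well advanced. It expected the carbon-chlorine bond to be lengthened moderately, since chloride departure should not be far advanced at the highest point.

B: What does the calculation rest on?

A: Coordinates and energies were computed with a neural network potential, OrbMol v2. The scale is gas-phase free energy (low modes treated after Grimme, 298 K, 1 atm), from the complex of both partners, if nothing else is said.

B: How high is the step?

A: The calculated step has a 14.1 kcal/mol barrier. The blind guess of 15.0 kcal/mol for the barrier turned out 0.9 kcal/mol too high. The path was traced from a single starting conformer.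

B: And the products?

A: The step comes with a -13.4 kcal/mol reaction energy, from the first minimum to the last, the products staying together as one complex.

B: How far have the bonds changed at the saddle point?

A: GFN2-xTB provided charges and Wiberg bond orders. The forming bond carries a bond order of 0.42 for C8-O7 at the saddle, beside a bond order of 1.21 for C3-O7.

B: And the length of the forming bond?

A: The optimised structures show C8-O7 measuring 1.35 Å at the path's product end and a C8-O7 distance of 1.85 Å at the saddle. The forecast of 1.85 Å for C8-O7 turned out right to the printed digit.

B: Now the bond to chlorine.

A: The calculation assigns it a bond order of 0.97 for C8-Cl9. Its lengths come out as a C8-Cl9 distance of 1.71 Å at the start of the path and a C8-Cl9 distance of 1.74 Å in the transition structure. The guess of 2.05 Å for C8-Cl9 came out 0.31 Å too long. The potential imitates ωB97M-V/def2-TZVPD. To match DFT on similar steps, the energy of the saddle point was lowered by three tenths of a kcal/mol.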